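`C[N+:3](=[CH2:6])[N-:8]C(=O)c1ccccc1.FC(F)(F)[C:4]#[CH:1]`

A methyl group on N3, a benzoyl group on N8 and a trifluoromethyl group on C4 are the groups drawn on or next to the reacting atoms in `C[N+:3](=[CH2:6])[N-:8]C(=O)c1ccccc1.FC(F)(F)[C:4]#[CH:1]>>C[N:3]1[CH2:6][C:4](C(F)(F)F)=[CH:1][N:8]1C(=O)c1ccccc1`. As drawn, from left to right, this step is a 1,3-dipolar cycloaddition of an azomethine imine to an alkyne. The first reactant, `C[N+:3](=[CH2:6])[N-:8]C(=O)c1ccccc1`, holds an open chain of three atoms, C6, N3 and N8. C6 is a methylene carbon joined by a double bond to N3, which carries the formal positive charge; N8 carries the formal negative charge and is joined to N3 by a single bond. The carbonyl carbon of the benzoyl group is bonded directly to N8, and the phenyl ring stands on that carbonyl carbon. The second reactant, `FC(F)(F)[C:4]#[CH:1]`, is a terminal alkyne: C1 bears one hydrogen, C4 bears the trifluoromethyl group, and a triple bond joins them. The product, `C[N:3]1[CH2:6][C:4](C(F)(F)F)=[CH:1][N:8]1C(=O)c1ccccc1`, is a five-membered ring with two adjacent nitrogen atoms and one carbon-carbon double bond. Two bonds are new on the product side: C6-C4 forms between the methylene carbon and the substituted alkyne carbon, and N8-C1 forms between the negatively charged nitrogen and the terminal alkyne carbon. No bond breaks as drawn: C6-N3 drops to a single bond, and C4-C1 drops to a double bond. The formal charges of N3 and N8 are absent from the product. Of the four atoms joined by the new bonds, C6 bears two hydrogens, C1 bears one, and C4 and N8 bear none. One set of geometries, optimised at B3LYP-D3(BJ)/def2-SVP, serves both levels; all energies are electronic energies in the gas phase; a reaction energy is the difference between the separate, relaxed molecules of the two sides. For this step the calculation gives a reaction energy of -67.3 kcal/mol at B3LYP-D3(BJ)/def2-SVP and of -66.8 kcal/mol at ωB97M-V/def2-TZVP; the shift is +0.5 kcal/mol. For this class (137 counted steps), the median shift is +1.7 kcal/mol, with eight of ten between +0.7 kcal/mol and +2.8 kcal/mol; among those counted, this step lies under that span. On a further step of the class, the estimate of the reaction energy at ωB97M-V/def2-TZVP is the value at B3LYP-D3(BJ)/def2-SVP plus 1.7 kcal/mol, give or take 1.1 kcal/mol, as far as that span reaches from the median; the margin is on the shift between the two levels alone, not on how accurate either level is. This step by the rule: -67.3 kcal/mol plus 1.7 kcal/mol comes to -65.6 kcal/mol; at ωB97M-V/def2-TZVP the calculation gives -66.8 kcal/mol; the difference, 1.2 kcal/mol, is outside the margin.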